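Let us start with what stands on the board. The reactant `CC[C:6]1(N)[O:9][O:5]1` is a ring of three atoms: the carbon C6 and the two oxygens O9 and O5, which are also bonded to each other. C6 carries two further groups, an ethyl group and an amino group, so all four of its bonds are single as drawn. The product `CC/[C:6](N)=[O+:9]\[O-:5]` has the same atoms and no ring. C6-O5 breaks. C6-O9 rises to a double bond. O9 ends with a formal positive charge, and O5, now bonded to O9 alone, ends with a formal negative charge. The ethyl and amino groups stay where they are on C6.

What would one say from the drawing alone? The forecaster reasoned that only one electronic event takes place here, so the path should pass through one transition state without a pause. It thought that the ethyl group would be mostly a spectator. The amino group was expected to matter: the forecaster pictured the nitrogen lone pair feeding into the opening system and sharing the positive charge. That help should already begin as the breaking bond lengthens. The forecaster judged that opening a closed ring to a charge-separated isomer would cost energy overall, so the transition state should look like the open product. For the height of the barrier, the forecaster weighed the cost of breaking a ring bond against the expected help from nitrogen.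

Now we walk the path itself. Two conventions we write in the corner of the board: unless something else is named, an energy here is an electronic energy at B3LYP-D3(BJ)/def2-SVP in the gas phase, and a barrier is counted from the minimum at the reactant end of the path; and bond orders are Wiberg bond orders in the IAO basis and charges are IAO charges.

We keep our eye on the distance between C6 and O5 and on the price paid for it. 23% into the stretch of the path in which the bonds change, the electronic energy at B3LYP-D3(BJ)/def2-SVP in the gas phase stands at 10.0 kcal/mol above the minimum at the reactant end of the path; C6-O5 is 1.58 Å long (bond order 0.70).

Next we look at the same pair of atoms close to the end of that stretch. 98% into that stretch the energy stands at 26.7 kcal/mol; C6-O5 is 2.06 Å long (bond order 0.21).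

Where on this walk does the saddle point lie? In the calculation, the transition state comes at 96% of the stretch of the path in which the bonds change. On that position, the blind forecast that the transition state would be late holds: judged by how far the bond changes have come, the transition state is late.

How is the path divided? The forecast that the path would run in one stage holds: the path has a single stage.

That leaves the height of the climb. The path's own level yields a barrier of 26.7 kcal/mol in electronic energy above the minimum at the reactant end of the path at B3LYP-D3(BJ)/def2-SVP in the gas phase. Beside it we write the single-point value on the same geometries, a barrier of 27.8 kcal/mol in electronic energy above the minimum at the reactant end of the path at ωB97M-V/def2-TZVP//B3LYP-D3(BJ)/def2-SVP in the gas phase. As to the height, the blind forecast of 30.0 kcal/mol for the barrier in electronic energy above the minimum at the reactant end of the path at B3LYP-D3(BJ)/def2-SVP in the gas phase came out 3.3 kcal/mol too high.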